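Look at the starting molecule, `O=C[C:2]1(C=O)[O:5][CH2:6]1`, and read what is attached where. You see a three-membered ring made of C2, O5 and C6. C2 carries two aldehyde groups and has no hydrogen of its own. C6 is a methylene carbon, and one of its hydrogens is H6. O5 bridges the two carbons.

Now look at the product, `O=C[CH:2](C=O)[O+:5]=[CH-:6]`. What has happened to the ring? It is gone: C2-C6 breaks, and O5 is left as the only link between the two carbons. Where is H6 now? It sits on C2, so C6-H6 breaks and C2-H6 forms. As drawn, C6 keeps one hydrogen and a formal negative charge, O5 bears a formal positive charge, and C6-O5 rises to a double bond. At the saddle point three of the four named atoms form a ring, and one of the changing bonds lies outside that ring.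

The saddle point and the minima on both sides of it were optimised at B3LYP-D3(BJ)/def2-SVP; every other level named below is a single point on those structures. That leaves you with plain questions. How high is the barrier for this step at the level of the geometries? What do the two other levels give for it, and what for the reaction energy?

You need a convention before any number: unless something else is named, an energy here is an electronic energy at B3LYP-D3(BJ)/def2-SVP in the gas phase, and a barrier is counted from the minimum at the reactant end of the path.

Start with the barriers. In the calculation, keeping the structures of the saddle point and of the minima on both sides as B3LYP-D3(BJ)/def2-SVP gave them, the barrier in electronic energy above the minimum at the reactant end of the path in the gas phase is 84.5 kcal/mol at B3LYP-D3(BJ)/def2-SVP, 85.4 kcal/mol at M06-2X/def2-TZVP and 82.9 kcal/mol at ωB97M-V/def2-TZVP.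

Next, the energy between the two ends of the path. At the level of the geometries you get a reaction energy of 51.8 kcal/mol in electronic energy between the minima at the two ends of the path at B3LYP-D3(BJ)/def2-SVP in the gas phase. The first single point yields a reaction energy of 54.1 kcal/mol in electronic energy between the minima at the two ends of the path at M06-2X/def2-TZVP//B3LYP-D3(BJ)/def2-SVP in the gas phase. The second single point yields a reaction energy of 51.4 kcal/mol in electronic energy between the minima at the two ends of the path at ωB97M-V/def2-TZVP//B3LYP-D3(BJ)/def2-SVP in the gas phase.

Now set each single point against the level of the geometries, in the same order. How far apart are the barriers? For the first one, in electronic energy in the gas phase, the change from B3LYP-D3(BJ)/def2-SVP to M06-2X/def2-TZVP//B3LYP-D3(BJ)/def2-SVP moves the barrier, counted from the minimum at the reactant end of the path, by 0.9 kcal/mol, which counts as about the same. For the second one, in electronic energy in the gas phase, the change from B3LYP-D3(BJ)/def2-SVP to ωB97M-V/def2-TZVP//B3LYP-D3(BJ)/def2-SVP lowers the barrier, counted from the minimum at the reactant end of the path, by 1.6 kcal/mol.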